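Read the drawing first: `[CH:6]#[N+:9][CH2-:3].C/[CH:8]=[CH:7]\C1CCCC1>>C[C@@H:8]1[CH:6]=[N:9][CH2:3][C@@H:7]1C1CCCC1`. On the alkene, C8 carries the methyl group and C7 carries the cyclopentyl group. On the three-atom partner, C6 carries one hydrogen and a triple bond to the positively charged N9, and C3 is a methylene end with the formal negative charge. As drawn, C6-C8 forms and C3-C7 forms, while C8-C7 drops to a single bond. The product ring has five members and holds a carbon-nitrogen double bond.

The step drawn here, read from left to right, is a 1,3-dipolar cycloaddition of a nitrile ylide to an alkene.

The forecaster pictured the nitrile ylide as one of the most reactive dipoles. It reasoned that the dipole would donate into the empty orbital of the alkene. It thought the two alkyl groups would raise that empty orbital and hinder the approach. The forecaster expected the bending of the linear dipole to cost some energy as well. For the whole reaction, the charge-separated ylide should start high in energy. The forecaster argued that trading two pi systems for two new carbon-carbon sigma bonds and a ring should be very favourable. It judged that an eclipsing penalty between the neighbouring methyl and cyclopentyl groups would trim that gain slightly.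

Now to the height of the step. Here the level is ωB97M-V/def2-TZVP//B3LYP-D3(BJ)/def2-SVP in the gas phase, energies are told in electronic energy and a barrier is measured from the separated molecules, save where something else is named. The calculation gives a 10.1 kcal/mol barrier at ωB97M-V/def2-TZVP//B3LYP-D3(BJ)/def2-SVP in the gas phase, in electronic energy, above the separated molecules. The blind forecast of 10.0 kcal/mol for the barrier in electronic energy above the separated molecules at ωB97M-V/def2-TZVP//B3LYP-D3(BJ)/def2-SVP in the gas phase proved 0.1 kcal/mol too low, which counts as a hit.

That zero is one of two. The partners also form a complex at the reactant end of the path, and this minimum is a starting point of its own. The same saddle point then stands at a 13.5 kcal/mol barrier at ωB97M-V/def2-TZVP//B3LYP-D3(BJ)/def2-SVP in the gas phase, in electronic energy, above the complex of the two partners. Counted from the complex of the two partners the barrier in electronic energy at B3LYP-D3(BJ)/def2-SVP in the gas phase is 4.3 kcal/mol higher than counted from the separated molecules. One caution: in a basis of this size each partner borrows the other's basis functions once the two are close, which lowers the complex and the transition state by a few kcal/mol against the separated molecules (basis-set superposition).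

Next question: what does the choice of method do to the count from the separated molecules? Level after level on the same structures (the saddle point and the minima on both sides, from B3LYP-D3(BJ)/def2-SVP), the barrier in electronic energy above the separated molecules in the gas phase reads 7.3 kcal/mol at B3LYP-D3(BJ)/def2-SVP, 10.3 kcal/mol at M06-2X/def2-TZVP, 9.8 kcal/mol at ωB97X-D/6-311+G(d,p), 9.5 kcal/mol at ωB97X-D/def2-SVP and 10.1 kcal/mol at ωB97M-V/def2-TZVP. I want the offsets written out one by one as well. With B3LYP-D3(BJ)/def2-SVP as the reference, M06-2X/def2-TZVP//B3LYP-D3(BJ)/def2-SVP gives a barrier, counted from the separated molecules, that is 3.0 kcal/mol higher, in electronic energy in the gas phase. Next, with B3LYP-D3(BJ)/def2-SVP as the reference, ωB97X-D/6-311+G(d,p)//B3LYP-D3(BJ)/def2-SVP gives a barrier, counted from the separated molecules, that is 2.5 kcal/mol higher, in electronic energy in the gas phase. Third, with B3LYP-D3(BJ)/def2-SVP as the reference, ωB97X-D/def2-SVP//B3LYP-D3(BJ)/def2-SVP gives a barrier, counted from the separated molecules, that is 2.2 kcal/mol higher, in electronic energy in the gas phase.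

Continuum media come last, four of them. At B3LYP-D3(BJ)/def2-SVP, in electronic energy, a conductor-like polarizable continuum model of acetonitrile in place of the gas phase raises the barrier, counted from the separated molecules, by 2.5 kcal/mol. Alongside it, at B3LYP-D3(BJ)/def2-SVP, in electronic energy, the SMD (solvation model based on density) continuum model of acetonitrile in place of the gas phase raises the barrier, counted from the separated molecules, by 2.4 kcal/mol. Then, at B3LYP-D3(BJ)/def2-SVP, in electronic energy, a conductor-like polarizable continuum model of toluene in place of the gas phase raises the barrier, counted from the separated molecules, by 1.4 kcal/mol. Finally, at B3LYP-D3(BJ)/def2-SVP, in electronic energy, the SMD (solvation model based on density) continuum model of toluene in place of the gas phase raises the barrier, counted from the separated molecules, by 1.5 kcal/mol.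

Where does the step lead? The path ends with a reaction energy of -72.0 kcal/mol at ωB97M-V/def2-TZVP//B3LYP-D3(BJ)/def2-SVP in the gas phase, in electronic energy, between the minima at the two ends of the path. The geometry's own method has a reaction energy of -64.5 kcal/mol at B3LYP-D3(BJ)/def2-SVP in the gas phase, in electronic energy, between the minima at the two ends of the path. The other count stands at a reaction energy of -75.5 kcal/mol at ωB97M-V/def2-TZVP//B3LYP-D3(BJ)/def2-SVP in the gas phase, in electronic energy, between the separate, relaxed molecules of the two sides. The blind forecast of -60.0 kcal/mol for the reaction energy in electronic energy between the separate, relaxed molecules of the two sides at ωB97M-V/def2-TZVP//B3LYP-D3(BJ)/def2-SVP in the gas phase proved 15.5 kcal/mol too high.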